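Before trusting any arrow, look at what is drawn. The reactant `C[C-:6]1[C:2](=[CH2:4])[N@@H+:9]1C` is a three-membered ring made of C6, C2 and N9. C6 carries a methyl group and a formal negative charge. N9 carries a methyl group, a hydrogen and a formal positive charge. C2 bears the exocyclic methylene C4 through a double bond. The product `C[C:6](=[C:2]=[CH2:4])[NH:9]C` is an open chain: C6 keeps its methyl group and its bond to N9, N9 keeps its methyl group and its hydrogen, and both formal charges are gone.

Which bonds have to change to get from one drawing to the other? N9-C2 breaks, and with it the ring opens. C6-C2 rises to a double bond. C2 then stands in the middle of a chain of three carbon atoms, C6, C2 and C4, with a double bond drawn to each side.

The drawings leave several things open. How long is N9-C2 at the reactant end of the path, and how much bonding does it still hold there? Where on the path does the transition state lie? How high is the climb? Do the bond changes come in one stage or in several?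

To speak of bonding at all, a definition has to be fixed: the bond orders are of Wiberg's kind, in the IAO basis and the charges are IAO charges. To speak of heights, a convention is needed as well: energies are given in electronic energy at B3LYP-D3(BJ)/def2-SVP in the gas phase, unless something else is named, and a barrier is counted from the minimum at the reactant end of the path.

Start at the reactant end and look at the ring bond between nitrogen and the central carbon. There, 1% into the stretch of the path in which the bonds change, the electronic energy at B3LYP-D3(BJ)/def2-SVP in the gas phase stands at 2.1 kcal/mol above the minimum at the reactant end of the path; N9-C2 is 1.52 Å long (bond order 0.82).

The next thing to know is where the top of the path stands. In the calculation, the transition state lies at 40% of the stretch of the path in which the bonds change. What does that position say about the character of the saddle point? Judged by how far the bond changes have come, the transition state is early.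

Then the question of sequence, which the drawn structures leave unanswered. Along the path the bonds change in one stage.

Now move past the top and look again at the same bond, its length and its bond order, and at the energy beside them. At this place, 50% into the stretch of the path in which the bonds change, the electronic energy at B3LYP-D3(BJ)/def2-SVP in the gas phase stands at 4.3 kcal/mol above the minimum at the reactant end of the path; N9-C2 is 1.75 Å long (bond order 0.52).

How far along must one go for the ring bond to reach the midpoint of its change? The computed path has it that N9-C2 reaches half of its change at 54% of the stretch of the path in which the bonds change.

What remains is the height of the climb itself. The path's own level yields a barrier in electronic energy above the minimum at the reactant end of the path at B3LYP-D3(BJ)/def2-SVP in the gas phase that comes to 5.1 kcal/mol. A sceptic asks whether a second level on the same geometries tells something else, and that check returns a barrier in electronic energy above the minimum at the reactant end of the path at ωB97M-V/def2-TZVP//B3LYP-D3(BJ)/def2-SVP in the gas phase that comes to 6.0 kcal/mol.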